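The forecaster thought at once of a four-membered ring closing between a cumulated carbon-oxygen unit and a carbonyl group. Reading the structures for myself: `C[CH:4]=[C:3]=O` meets `N[C:1](=[O:5])O`, and the product `C[CH:4]1[C:3](=O)[O:5][C:1]1(N)O` has a ring made of C4, C3, O5 and C1. C4 carries the methyl group. C1 carries the amino group and the hydroxyl group. The new bonds are C4-C1 and C3-O5.

The forecaster reasoned that O5 would act as the nucleophile toward C3, and that C1 would have to accept the bond from C4. It reasoned that the oxygen attack should run ahead of the carbon-carbon closure. The forecaster therefore expected a fairly short C3-O5 contact and a still long C4-C1 contact at the saddle point. For the barrier, the forecaster argued that the two heteroatom groups on C1 should help by stabilising positive character there, but mistakenly held that the same groups should drain electron density from O5, when as π donors they push density onto that oxygen. The forecaster thought that the methyl group would matter hardly at all. Weighing these, it reasoned that the climb should lie above that of a ketene dimerisation and below that of a thermal ring closure of two plain alkenes. The forecaster also judged that the transition state should be late, since it expected the ring to take shape only toward the end.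

Now the calculation, item by item. Names for later use: partner A is `C[CH:4]=[C:3]=O`, which bears C3 and C4, and partner B is `N[C:1](=[O:5])O`, which bears C1 and O5. The reacting atoms form a ring of four atoms at the saddle point, and the path runs in one stage. The optimised saddle point has a single imaginary frequency of 425i cm-1.

Geometry next, starting with the carbon-carbon contact. The optimised structure has C4-C1 measuring 2.23 Å at the transition state, against C4-C1 measuring 1.55 Å at the product end of the path. On that distance, the blind forecast of 2.30 Å for C4-C1 at the transition state was 0.07 Å too long, which counts as a hit. The carbon-oxygen contact comes out as C3-O5 measuring 1.55 Å, against C3-O5 measuring 1.37 Å at the product end of the path. The blind forecast of 1.80 Å for C3-O5 at the transition state was 0.25 Å too long.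

A note on definitions for what comes now: the charges are IAO charges and the bond orders are of Wiberg's kind, in the IAO basis, at B3LYP-D3(BJ)/def2-SVP. In bond-order terms, the bond order of C3-O5 at the transition state, 0.69, is larger than that of C4-C1, 0.33. Measured against the product values, C4-C1 has covered 36% of the way to its product bond order at the transition state, and C3-O5 has covered 66% of the way to its product bond order. Reminder to self about the two bonds already present: the saddle point shows a C4-C3 bond order of 1.26 and a C1-O5 bond order of 1.10. For the pair of new bonds, on average the two forming bonds stand at 51% of their change in bond order. As to where the saddle point lies on the path, the blind forecast that the transition state would be late does not hold: the saddle point is central.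

Charge flow between the fragments is worth a line: partner A has taken up 0.17 e of charge at the transition state. The frontier orbitals go with this direction, because the gap from the HOMO of partner A to the LUMO of partner B at B3LYP-D3(BJ)/def2-SVP, 7.5 eV, is larger than the gap from the HOMO of partner B to the LUMO of partner A at B3LYP-D3(BJ)/def2-SVP, 6.5 eV.

Energies last. Convention, written down once: barriers are counted from the complex of the two partners; unless something else is named they are given in electronic energy, in the gas phase, at ωB97M-V/def2-TZVP//B3LYP-D3(BJ)/def2-SVP. Between the ends, the path has a reaction energy of -0.9 kcal/mol in electronic energy between the minima at the two ends of the path at ωB97M-V/def2-TZVP//B3LYP-D3(BJ)/def2-SVP in the gas phase. A fragment analysis from the separated molecules is available too: the 33.9 kcal/mol of electronic energy to distort partner A, the 21.2 kcal/mol of electronic energy to distort partner B and the electronic interaction energy of -24.0 kcal/mol between them add up to the barrier of 31.1 kcal/mol in electronic energy above the separated molecules at B3LYP-D3(BJ)/def2-SVP in the gas phase. From the complex, the computed climb is a 41.0 kcal/mol barrier in electronic energy above the complex of the two partners at ωB97M-V/def2-TZVP//B3LYP-D3(BJ)/def2-SVP in the gas phase. For the height of the climb, the blind forecast of 30.0 kcal/mol for the barrier in electronic energy above the complex of the two partners at ωB97M-V/def2-TZVP//B3LYP-D3(BJ)/def2-SVP in the gas phase was 11.0 kcal/mol too low.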